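`FC(F)(C1(c2[c:1]c(n[nH]2)N(C[CH:7]=[CH2:9])C(n2ccc3cc(Oc4ncnc(c4)CNC)ccc32)=O)CC1)F`

Start with C9-C1 and C9-C7 in this step: `FC(F)(C1(c2[c:1]c(n[nH]2)N(C[CH:7]=[CH2:9])C(n2ccc3cc(Oc4ncnc(c4)CNC)ccc32)=O)CC1)F>>O(c1ccc2n(ccc2c1)C(N1C[CH:7][CH2:9][c:1]2c(C3(C(F)(F)F)CC3)[nH]nc12)=O)c1ncnc(CNC)c1`. What has to be made? C9-C1 forms, joining the terminal methylene carbon C9 of the allyl group to the radical carbon C1 of the pyrazole ring. What has to be broken? As drawn, no bond breaks: C9-C7, a double bond in the reactant, drops to a single bond. As drawn, the step is a six-membered ring closure by an aryl radical on an allyl group.

What stands next to the reacting atoms? One ring neighbour of C1 carries the allyl-bearing nitrogen, and the other carries a cyclopropane ring with its trifluoromethyl group. That nitrogen also bears a carbonyl group, which ties it to the indole nitrogen. In the product, the radical carbon is C7.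

Now ask yourself three things. What do the two bonds look like at the saddle point? How high is the barrier? Where does the step finish?

Take the double bond in the reactant: you find C9-C7 at 1.32 Å at the start of the path. The transition state has a C9-C7 length of 1.34 Å in the transition structure and a C9-C1 distance of 2.36 Å at the transition state. The product has C9-C1 of length 1.50 Å at the path's product end and a C9-C7 distance of 1.49 Å in the path's last minimum.

On to the energies: numbers mean gas-phase free energy (Grimme's treatment of low modes, 1 atm and 298 K), counted from the minimum at the start of the path. Coordinates and energies were taken from the neural network potential OrbMol v2. How high is the climb? The calculation finds a barrier that comes to 3.4 kcal/mol. And the finish? The ring closure comes with a -44.5 kcal/mol reaction energy from the first minimum to the last. The path was followed from one starting conformer. The potential was trained to match ωB97M-V/def2-TZVPD.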